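The bonds to name in `COC(=O)[C:1]1=[C:2](c2cccc(F)c2)[O:4][C:7](=[O:3])[C:8]1=[O:10]>>COC(=O)[C:1]([C:2](c1cccc(F)c1)=[O:4])=[C:8]=[O:10].[C-:7]#[O+:3]` are O4-C7 and C7-C8. As drawn, from left to right, this step is a loss of carbon monoxide from a furan-2,3-dione to an alpha-oxoketene. Both bonds break in this step, and each of them has C7 at one end. The starting dione is a ring of five atoms: C1, C2, O4, C7 and C8. C1 and C2 share the ring double bond. C1 carries the methyl ester group, and C2 carries a phenyl ring with fluorine in the meta position. O4 is the ring oxygen, joined to C2 and C7. C7 is a carbonyl carbon with O3 on it, and it stands between O4 and C8. C8 is also a carbonyl carbon, with O10 on it, and it closes the ring back to C1. Breaking O4-C7 and C7-C8 frees C7 from the ring with O3 attached. That product is carbon monoxide, drawn with a triple bond between C7 and O3, a formal negative charge on C7 and a formal positive charge on O3. The other product is an open chain. O4-C2 rises to a double bond, and C2 is now a ketone carbon bearing the fluorinated phenyl ring. C1-C2 drops to a single bond. C8-C1 rises to a double bond, and C8 is now the ketene carbon, with double bonds to C1 and O10. All barriers rest on electronic energies from B3LYP-D3(BJ)/def2-SVP; no structure was relaxed in a solvent model: each such model acts on the gas-phase geometries as they are; every barrier is taken from the reactant at its lowest located minimum. For this step the calculation gives a barrier of 32.5 kcal/mol in a conductor-like polarizable continuum model of acetonitrile and of 33.4 kcal/mol in the SMD (solvation model based on density) continuum model of acetonitrile: the change of model shifts the barrier by +0.9 kcal/mol. With 368 steps of this class counted, the shifts centre on a median of +1.2 kcal/mol, with eight of ten inside +0.9 kcal/mol to +1.5 kcal/mol; this step, itself counted, lies at the lower edge of that span. With a further step of the class in view, the barrier in the SMD model of acetonitrile is estimated as the one in the conductor-like model of acetonitrile plus 1.2 kcal/mol, in most cases within 0.3 kcal/mol, the farthest that the span runs from its median; what the margin covers is the shift's spread among the counted steps, not a model's error. Taking this step as the case, 32.5 kcal/mol plus 1.2 kcal/mol is 33.7 kcal/mol, and the calculation in the SMD model of acetonitrile has 33.4 kcal/mol; the two lie 0.3 kcal/mol apart, inside the margin; the barrier in the conductor-like model of acetonitrile, left as it is, lies 0.9 kcal/mol from the value computed in the SMD model of acetonitrile.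

How often such an estimate holds was counted on some computed cases of the class; for further cases it may hold less often.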